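Begin at the reactant end of the path, where no bond has started to change. Two molecules stand there, and the step as drawn runs `C[Si](C)(C)[c:6]1c(=O)o[cH:8][cH:1][cH:5]1.Br[C:3]#[CH:7]>>C[Si](C)(C)[C@@:6]12C(=O)O[C@@H:8]([CH:1]=[CH:5]1)[C:3](Br)=[CH:7]2`. The step drawn here, read from left to right, is a Diels-Alder reaction of a 2-pyrone with an alkyne.

The pyrone is `C[Si](C)(C)[c:6]1[cH:5][cH:1][cH:8]oc1=O`. Its ring has six atoms: five carbons and one oxygen. Going round from the ring oxygen, the atoms are C8, C1, C5, C6 and the carbonyl carbon, which closes back onto the ring oxygen. As drawn, the ring holds two carbon-carbon double bonds, C6-C5 and C1-C8, joined through the single bond C5-C1, and these four carbons make up the diene. Its two ends, C6 and C8, are the atoms that take on new bonds. C6 carries the trimethylsilyl group and is bonded directly to the carbonyl carbon. C8 carries one hydrogen and is bonded directly to the ring oxygen. The inner atoms, C5 and C1, carry one hydrogen each.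

The alkyne is `[CH:7]#[C:3]Br`. C3 carries the bromine atom, C7 carries the hydrogen, and a triple bond joins the two carbons.

The new bonds pair these ends in one particular way. C6-C7 forms between the silyl-bearing carbon and the hydrogen-bearing alkyne carbon, and C8-C3 forms between the carbon beside the ring oxygen and the bromine-bearing alkyne carbon. Two bonds form and none breaks. Within the diene, C6-C5 and C1-C8 each drop to a single bond, while C5-C1 rises to a double bond. The triple bond C7-C3 becomes a double bond.

The product is `C[Si](C)(C)[C@:6]12[CH:5]=[CH:1][C@H:8](OC1=O)[C:3](Br)=[CH:7]2`. C6 and C8 are now linked by three bridges of two atoms each: C5 and C1, joined by a double bond; C7 and C3, joined by a double bond; and the carbonyl carbon with the ring oxygen. C6 bears the trimethylsilyl group, the carbonyl carbon, C5 and C7. C8 bears its hydrogen, the ring oxygen, C1 and C3. The bromine atom remains on C3.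

How far a bond has come means the share that it has made of its change in Wiberg bond order between the path's two ends; energies are electronic, at B3LYP-D3(BJ)/def2-SVP, in the gas phase, counted from the complex of the two partners. 25.6 kcal/mol is the barrier, -32.7 kcal/mol the reaction energy. The saddle point has C6-C7 at 2.35 Å (bond order 0.28) and C8-C3 at 2.18 Å (bond order 0.35). There the two forming bonds have come 32% of their way on the mean; in its class, 234 steps computed alike, the median is 33% and eight of ten lie between 31% and 35%: this step lies at the lower edge of that span, within a point of its end. These steps split at their median reaction energy, -32.0 kcal/mol: the more downhill half has its saddle points at a median of 32%, the other half at 34%: in this class the bonds have come less far at the saddle points of the more downhill steps; this step is of the more downhill half. Three classes, computed alike and ordered by their median reaction energies, each with that median and, behind it, the median of how far the bonds have come at its saddle points: 31 steps of the kind a gas-phase four-centre addition of a single alcohol molecule across the two carbons of a ketene: -38.8 kcal/mol, 46%; this step's own class, 234 steps: -32.0 kcal/mol, 33%; 151 steps of the kind a 1,3-silyl shift of an allylsilane: +4.1 kcal/mol, 51%. In this step's class the bonds have come within 2 points of the class's median in eight of ten or more of the steps: so much to allow for on a next step of the class; less far the more downhill that next step is.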